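`O=[S@@:8]1[CH2:7][CH:6]=[CH:3][C@@H:5](c2ccccn2)[O:9]1`

Two bonds have to break, C7-S8 and C5-O9, in the step `O=[S@@:8]1[CH2:7][CH:6]=[CH:3][C@@H:5](c2ccccn2)[O:9]1>>O=[S:8]=[O:9].c1ccc(/[CH:5]=[CH:3]\[CH:6]=[CH2:7])nc1`. As drawn, from left to right, this step is a retro-hetero-Diels-Alder loss of sulfur dioxide from a sultine to a diene.

The reactant is a six-membered ring of S8, C7, C6, C3, C5 and O9, in which C6 and C3 share the one ring double bond. S8 is a stereocentre: it carries an unlabelled oxygen by a double bond outside the ring and is singly bonded to O9 and to the methylene carbon C7. C5, also a stereocentre, carries one hydrogen and a pyridine ring, attached through the carbon next to the pyridine nitrogen. The product side holds two separate molecules. One is sulfur dioxide, with S8 bearing O9 and the unlabelled oxygen, each by a double bond. The other is an open-chain diene running C7, C6, C3, C5, with a methylene end at C7 and the pyridine ring on C5. No bond on the product side joins two atoms that were unbonded in the reactant. O9-S8 rises to a double bond. C7-C6 rises to a double bond, as does C3-C5, and C6-C3 drops to a single bond. Across C3-C5, the drawn diene has C6 and the pyridine ring on the same side.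

All energies are electronic energies in the gas phase; both levels are run on one set of geometries, from B3LYP-D3(BJ)/def2-SVP; by reaction energy is meant the difference between the separate, relaxed molecules of the two sides. For this step the calculation gives a reaction energy of 4.5 kcal/mol at B3LYP/def2-SVP and of 11.4 kcal/mol at B3LYP-D3(BJ)/def2-SVP: a shift of +6.9 kcal/mol. Among the 326 steps counted for this class, the same change of level shifts the reaction energy by +7.7 kcal/mol in the median, by +6.0 kcal/mol to +8.9 kcal/mol in eight of ten; this step, one of those counted, lies inside that span. On a further step of the class, add 7.7 kcal/mol to its reaction energy at B3LYP/def2-SVP to estimate the one at B3LYP-D3(BJ)/def2-SVP, with a margin of 1.7 kcal/mol, that span's farthest reach from its median; what the margin covers is the shift's spread among the counted steps, not the error of either level. On this step: 4.5 kcal/mol plus 7.7 kcal/mol gives 12.2 kcal/mol, where B3LYP-D3(BJ)/def2-SVP gives 11.4 kcal/mol; the two values lie 0.8 kcal/mol apart, inside the margin.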